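What sits on the reacting atoms, and what can be said of them before any number is asked for? The reaction as drawn is `[O:4]=[CH2:9].C=[C:5](C)[CH:6](C)[NH2:7]>>[H]/[N:7]=[CH:6]\C.C=[C:5](C)[CH2:9][OH:4]`. In `C=[C:5](C)[CH:6](C)[NH2:7]`, C6 carries a methyl group, a hydrogen and the nitrogen N7. Its neighbour C5 carries a methyl group and a methylene end joined to it by a double bond. The partner `[CH2:9]=[O:4]` brings C9 and O4, joined by a double bond, with two hydrogens on C9 and nothing else.

Which bonds have to change can also be read off. C9-C5 forms and O4-H7 forms. C5-C6 breaks and H7-N7 breaks. C6-N7 rises to a double bond, and C9-O4 drops to a single bond. The double bond between C5 and its methylene end stands on both sides of the arrow. The reacting atoms form a ring of six atoms at the transition state: C5, C6, N7, H7, O4 and C9.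

The drawing gives the list of changes and leaves their sequence open. What could one expect of the height and the timing? The forecaster reasoned that a carbon-carbon single bond to a trigonal carbon would be intrinsically hard to break. It reasoned that a vinyl-type carbon would be a poor leaving group. The barrier should therefore stand above that of an ordinary hydrogen-transfer step. On timing, the forecaster thought that the passage of H7 from nitrogen to oxygen would be the cheap event. It reasoned that moving H7 would let N7 push on C6 and loosen C5-C6. The carbon-carbon reorganization was thought to be the expensive event that would lag. So O4-H7 should form ahead of C9-C5, and the transition state should lie late along the path. The forecaster concluded that the proton motion would be essentially complete before the carbon migration set in, and that the path would run in two distinguishable stages.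

Each of those claims can be checked, provided two things are fixed. What kind of energy is meant, and what does a bond order count? What follows is electronic energy at B3LYP-D3(BJ)/def2-SVP in the gas phase wherever nothing else is named, with each barrier counted from the complex of the two partners. For the bonds, bond orders are Wiberg bond orders in the IAO basis.

With that settled, look at the lengths and bond orders of the four bonds that form or break, at a point near the reactant end of the stretch. 1% into the stretch of the path in which the bonds change, the electronic energy at B3LYP-D3(BJ)/def2-SVP in the gas phase stands at 13.5 kcal/mol above the complex of the two partners; C9-C5 is 2.37 Å long (bond order 0.09), O4-H7 is 1.81 Å long (0.06), C5-C6 is 1.57 Å long (0.94), H7-N7 is 1.02 Å long (0.86).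

Where on this stretch is the energy maximum? The transition state comes at 53% of the stretch of the path in which the bonds change. As to position, the blind forecast that the transition state would be late does not hold: judged by how far the bond changes have come, the transition state is central. Which bonds have gone how far at that summit? At the transition state, C9-C5 is further along than O4-H7, and C5-C6 is further along than H7-N7 at the transition state. At the transition state, H7-N7 and O4-H7 are about equally far along.

How high is the summit, and does one level suffice to say so? The climb comes out as a barrier in electronic energy above the complex of the two partners at B3LYP-D3(BJ)/def2-SVP in the gas phase that comes to 46.4 kcal/mol. Beside it stands a barrier in electronic energy above the complex of the two partners at ωB97M-V/def2-TZVP//B3LYP-D3(BJ)/def2-SVP in the gas phase that comes to 55.5 kcal/mol. The blind forecast of 42.0 kcal/mol for the barrier in electronic energy above the complex of the two partners at B3LYP-D3(BJ)/def2-SVP in the gas phase came out 4.4 kcal/mol too low.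

Do the bonds change together or one after the other? The measure to ask for is where on the stretch each bond passes the midpoint of its change. C9-C5 reaches half of its change at 45% of the stretch of the path in which the bonds change, and O4-H7 reaches half of its change at 66% of that stretch. C5-C6 reaches half of its change at 52% of that stretch, and H7-N7 reaches half of its change at 66% of that stretch. Turning to the sequence, the blind forecast that O4-H7 would change before C9-C5 along the path does not hold: along the path C9-C5 changes before O4-H7. Along the path C9-C5 changes before H7-N7.

Then what of the stages? The blind forecast that the path would run in two stages does not hold: the path has a single stage.

What do the four bonds look like on the far side of the summit? 76% into the stretch of the path in which the bonds change, the electronic energy at B3LYP-D3(BJ)/def2-SVP in the gas phase stands at 27.5 kcal/mol above the complex of the two partners; C9-C5 is 1.65 Å long (bond order 0.91), O4-H7 is 1.01 Å long (0.64), C5-C6 is 2.19 Å long (0.18), H7-N7 is 1.48 Å long (0.24). The point at 76% of that stretch is not the path's end: its energy stands 32.4 kcal/mol above the minimum at the product end of the path. Last comes a reaction energy of -4.9 kcal/mol in electronic energy between the minima at the two ends of the path at B3LYP-D3(BJ)/def2-SVP in the gas phase.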